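`C[N:4]([C:2](=O)O)/[C:9](N)=[CH:8]\N`

The bond C8-C2 has to be made and the bond C2-N4 broken in `C[N:4]([C:2](=O)O)/[C:9](N)=[CH:8]\N>>C/[N:4]=[C:9](\N)[CH:8](N)[C:2](=O)O`: what does this step change at its reacting atoms, and how high is its barrier? A class means here the same pattern of bonds that form, break or change their order, between the same elements; its members are steps of two public data sets, computed anew.

The reactant is an open-chain carbamic acid. Its nitrogen N4 carries three groups: a methyl group, the carboxyl carbon C2 and the alkene carbon C9. C2 bears a carbonyl oxygen and a hydroxyl group. C9 bears an amino group and is doubly bonded to C8, and C8 bears a second amino group and one hydrogen. Three nitrogens therefore stand on the carbon-carbon double bond, N4 and an amino nitrogen on C9, and the other amino nitrogen on C8.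

The step transfers the carboxyl group from N4 to C8. C2-N4 breaks, and C8-C2 forms as a new carbon-carbon bond. Within the chain N4, C9, C8, two further bonds change: C9-N4 rises to a double bond, and C8-C9 drops to a single bond. The four reacting atoms are C2, N4, C9 and C8, and at the saddle point they form a ring of four atoms. The methyl group, the two amino groups, the hydrogen on C8 and the two oxygens on C2 keep their places as drawn.

The product is an open-chain amidine that is also an amino acid. N4 now bears the methyl group and its double bond to C9, while C9 keeps its amino group. C8 is now a saturated carbon, bearing the carboxyl group, its amino group, its hydrogen and C9.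

Electronic energies in the gas phase, barriers from the minimum at the reactant end of the path; both levels on geometries from B3LYP-D3(BJ)/def2-SVP. This step's barrier reads 52.1 kcal/mol at M06-2X/def2-TZVP and 50.0 kcal/mol at ωB97M-V/def2-TZVP, a move by -2.1 kcal/mol. Eight of ten of the 196 steps of its class computed alike show a move between -2.2 kcal/mol and 0.0 kcal/mol, with a median of -1.6 kcal/mol: this step lies inside that span. A next step of this class computed alike: its barrier at M06-2X/def2-TZVP plus the class's median, give or take 1.6 kcal/mol, is what to expect at ωB97M-V/def2-TZVP: it held in eight of ten or more of these steps. For this step too the sum came within the allowance: 50.5 kcal/mol, 0.5 kcal/mol from its barrier at ωB97M-V/def2-TZVP; taken as it is, the barrier at M06-2X/def2-TZVP misses that at ωB97M-V/def2-TZVP by 2.1 kcal/mol; this step is itself among the 196 steps counted.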